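In `C[CH:9]=[O:1].N[N:4](N)[CH3:6]>>C[C@@H:9]([O:1][CH3:6])[N:4](N)N` the bonds to be made are N4-C9 and C6-O1, and the bond to be broken is C6-N4. C9-O1, drawn as a double bond in the aldehyde, drops to a single bond. By its class are meant the steps of two public data sets, computed anew, that share its pattern of bonds formed, broken and changed in order between the same elements.

What does the aldehyde bring to the step? `C[CH:9]=[O:1]` is acetaldehyde. Its carbonyl carbon, C9, bears a methyl group and one hydrogen and is double-bonded to O1. O1 carries no other substituent.

What does the other molecule bring? `[CH3:6][N:4](N)N` is a neutral chain of three nitrogen atoms joined by single bonds. N4 is the central nitrogen of the chain and carries no hydrogen. Its three bonds go to the two amino groups at the ends of the chain and to C6, the carbon of a methyl group. C6 bears three hydrogens, and N4 is its one neighbour that is not hydrogen.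

Where do the reacting atoms end up? The methyl group leaves N4 and attaches to O1, and N4 attaches to C9. The hydrogens on C6, the two amino groups on N4, and the methyl group and hydrogen on C9 stay where they are drawn. At the saddle point the reacting atoms N4, C9, O1 and C6 form a ring of four atoms.

What is new in `[CH3:6][O:1][C@H:9](C)[N:4](N)N`? C9 now bears O1, the oxygen of a methoxy group, and N4, which still carries its two amino groups. With its hydrogen and methyl group, C9 is a stereocentre as drawn.

On geometries from B3LYP-D3(BJ)/def2-SVP throughout: electronic energies in the gas phase, with barriers from the separated molecules. -6.1 kcal/mol: by so much this step's barrier moves from B3LYP/def2-SVP, 61.6 kcal/mol, to B3LYP-D3(BJ)/def2-SVP, 55.5 kcal/mol. The class's own record, 121 steps computed alike: a median move of -5.4 kcal/mol, eight of ten from -7.3 kcal/mol to -4.1 kcal/mol: this step lies inside that span. For a next step of this class computed alike: add the class's median to the barrier at B3LYP/def2-SVP and allow for 1.9 kcal/mol: in eight of ten or more of these steps the sum lay that near the barrier at B3LYP-D3(BJ)/def2-SVP. This step's own sum, 56.2 kcal/mol, misses its barrier at B3LYP-D3(BJ)/def2-SVP by 0.7 kcal/mol: within the allowance; taken as it is, the barrier at B3LYP/def2-SVP misses that at B3LYP-D3(BJ)/def2-SVP by 6.1 kcal/mol; this step is one of the 121 steps counted.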